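`CC(C)O[C:4]1=[C:9](C)[C@H:2]2CC[C@@H:7]1[C:5]2=[O:6]>>CC(C)O[C:4]1=[CH:7]CC[CH:2]=[C:9]1C.[C-:5]#[O+:6]`

`C[C:9]1=[C:4](c2cccc(F)c2)[C@@H:7]2CC[C@H:2]1[C:5]2=[O:6]>>C[C:9]1=[CH:2]CC[CH:7]=[C:4]1c1cccc(F)c1.[C-:5]#[O+:6]`

One class holds both reactions shown: taken from left to right as drawn, either one is a cheletropic loss of carbon monoxide from a cyclic ketone to a diene.

One thing separates the two drawings: C4 bears an isopropoxy group in the isopropoxy member and a 3-fluorophenyl group in the 3-fluorophenyl member. On the left-hand side of each reaction stands one molecule, a bridged bicyclic ketone with a six-membered carbon ring. Its carbonyl carbon C5 spans that ring as a one-atom bridge, bonded to C2 and to C7. On the right-hand side stand two molecules: the diene, which keeps the six-membered ring and has lost the bridge, and carbon monoxide, made up of C5 and O6.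

In both members, two bonds are gone on the right-hand side: C7-C5 and C2-C5. C7-C4 and C9-C2, single bonds on the left, are double bonds on the right. C4-C9, a double bond on the left, is a single bond on the right. C5-O6, the double bond of the ketone, is the triple bond of carbon monoxide on the right.

The changed group stands on C4 on both sides, and C4 is itself an atom whose bonds change. On the left, C4 is next to C7, one of the two atoms that hold C5. On the right, C4 is an inner carbon of the diene chain C7, C4, C9, C2. The isopropoxy member joins its group to C4 through oxygen. The 3-fluorophenyl member joins its group through a ring carbon, with the fluorine further off on that ring.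

What is compared throughout is the electronic reaction energy in the gas phase; reaction energies are ranked with their signs, the more negative being the lower, and not ranked at 1.0 kcal/mol or less apart; structures are not part of the comparison: reactants and products are those optimised at B3LYP-D3(BJ)/def2-SVP for both levels; both reaction energies are defined alike: the difference between the separate, relaxed molecules of the two sides, with the left-hand side subtracted.

At M06-2X/def2-TZVP the reaction energy of the isopropoxy member is 4.3 kcal/mol and that of the 3-fluorophenyl member 8.1 kcal/mol; the isopropoxy member's reaction energy is the lower of the two, by 3.8 kcal/mol.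

For the reaction energy at ωB97M-V/def2-TZVP the calculation returns 6.9 kcal/mol for the isopropoxy member and 10.1 kcal/mol for the 3-fluorophenyl member; the difference comes to 3.2 kcal/mol, and the lower value belongs to the isopropoxy member.

The difference, the 3-fluorophenyl member's reaction energy less the isopropoxy member's, is what a formal exchange would cost or give: the 3-fluorophenyl member's reaction forwards together with the isopropoxy member's backwards.

The shifts from M06-2X/def2-TZVP to ωB97M-V/def2-TZVP are +2.6 kcal/mol (the isopropoxy member) and +2.0 kcal/mol (the 3-fluorophenyl member): the difference goes from +3.8 kcal/mol to +3.2 kcal/mol, a change of 0.6 kcal/mol.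

The count for this class covers 320 pairs built from 264 reactions: one reaction energy shifts by 1.8 kcal/mol and a pair's difference by 0.3 kcal/mol (median sizes); in eight pairs out of ten the difference changes by 0.5 kcal/mol at most; ranking is possible at M06-2X/def2-TZVP for 173 pairs: at ωB97M-V/def2-TZVP the ranking comes out the same in 154, opposite in none, too close to call in 19; this pair is part of that count.

For a pair of the class that was not counted, take the difference at ωB97M-V/def2-TZVP to be its value at M06-2X/def2-TZVP: within 0.5 kcal/mol of that value eight times out of ten; in 154 of the 173 ranked pairs the lower member stays the same; the 0.3 kcal/mol of a difference compares with 1.8 kcal/mol for a reaction energy on its own: at least double; agreement between the two settings is counted; the accuracy of either level is a separate matter.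

This pair's own difference changes by 0.6 kcal/mol between the two settings, outside the rule's 0.5 kcal/mol; and the isopropoxy member keeps the lower reaction energy from M06-2X/def2-TZVP to ωB97M-V/def2-TZVP.

How often such an estimate holds was counted on some computed cases of the class; for further cases it may hold less often.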